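In `[CH2:4]=[O+:9][O-:7].CC(C)(C)[CH:8]=[CH2:5]>>CC(C)(C)[C@@H:8]1[CH2:4][O:9][O:7][CH2:5]1`, a tert-butyl group sits on C8 of the alkene, and C5, the other alkene carbon, is a methylene end. As drawn, from left to right, this step is a 1,3-dipolar cycloaddition of a carbonyl oxide to an alkene. The left side holds two molecules. One is the carbonyl oxide, a three-atom chain in which the methylene carbon C4 is double-bonded to O9, which carries a formal positive charge, and O9 is joined to the terminal O7, which carries a formal negative charge. The other is the alkene, with C8 and C5 joined by a double bond. The right side holds one molecule, a saturated five-membered ring of three carbons and two adjacent oxygens, with no formal charges. Two bonds form: C4-C8 joins the carbon end of the carbonyl oxide to the substituted alkene carbon, and O7-C5 joins the terminal oxygen to the methylene end. C4-O9 drops to a single bond. C8-C5 drops to a single bond. C8 carries a stereo mark in the product as drawn, but it is not a stereocentre, since only the atom labels tell its ring arms apart. Each reaction energy is the difference between the separate, relaxed molecules of the two sides: what the product side has, less what the reactant side has; the geometries, the harmonic frequencies and the energies all come from one level, B3LYP-D3(BJ)/def2-SVP in the gas phase; the class is one in which two molecules become one. The correction of this step is +5.5 kcal/mol: its reaction energy is -66.7 kcal/mol in electronic energy and -61.2 kcal/mol with zero-point energy. Zero-point energy is what vibrations hold even at absolute zero; where two molecules join, part of their translation and rotation turns into new vibrations, which add to the product side's zero-point energy. Class aside, over 22,029 computed steps in which two molecules become one, none larger than 28 non-hydrogen atoms, the middle one of the corrections is +4.5 kcal/mol; four in five stay between +3.4 kcal/mol and +5.6 kcal/mol; without a class to go by, the estimate is the electronic reaction energy plus 4.5 kcal/mol, give or take 1.1 kcal/mol. That count is mostly of cycloadditions, though, and a whole class of any kind can lie outside its margin. Set apart as this class, 241 counted steps show a median correction of +5.1 kcal/mol, with +4.5 kcal/mol to +5.5 kcal/mol for four in five; this step lies at the upper end of that range. Knowing the class sharpens the estimate: add 5.1 kcal/mol to the electronic reaction energy of a further step to reach the one with zero-point energy, margin 0.6 kcal/mol (how far that range reaches from its median); what the margin covers is the correction's spread, not the error of a reaction energy. Here the rule by the count of molecules yields -62.2 kcal/mol and the calculation -61.2 kcal/mol: a gap of 1.0 kcal/mol, inside that rule's margin of 1.1 kcal/mol. With the class known, -66.7 kcal/mol plus 5.1 kcal/mol comes to -61.6 kcal/mol, which leaves 0.4 kcal/mol to the computed -61.2 kcal/mol, inside the class's margin of 0.6 kcal/mol; here the class's rule comes nearer.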